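Start with what the forecaster could see, and what it could not. It had the structures, the bonds that change, the level, the medium and the question, and it had no number from the calculation. You can stand in the same place, so look at the step as drawn: `O=[S@:1]1[CH2:9][CH:7]=[CH:2][C@@H:8](c2ccc(Cl)cc2)[O:6]1>>O=[S:1]=[O:6].Clc1ccc(/[CH:8]=[CH:2]/[CH:7]=[CH2:9])cc1`.

What do you read off this drawing? On the left stands a ring of six atoms: S1, O6, C8, C2, C7 and C9. S1 carries a further oxygen outside the ring, C8 carries the chlorophenyl group, C9 is a methylene end, and C2 and C7 share the double bond of the ring. The step drawn here, read from left to right, is a retro-hetero-Diels-Alder loss of sulfur dioxide from a sultine to a diene. Which bonds have to go? Two bonds break, C9-S1 and C8-O6. C9-C7 rises to a double bond, C2-C8 rises to a double bond, and C7-C2 drops to a single bond. O6-S1 rises to a double bond as well, and the ring is gone.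

What would a chemist make of this with no computer at hand? The forecaster reasoned that free sulfur dioxide was a very stable molecule and that the diene would gain conjugation reaching into the aryl ring. That should keep the climb within bounds. The forecaster judged that the bond breaking would be only partly repaid by the new pi bonds. A roughly thermoneutral step should then have its transition state roughly midway along the path.

And the two breaking bonds? The forecaster reasoned that the aryl ring would stabilise positive charge and radical character at C8 as C8-O6 lengthened. It reasoned that C9 was an unsubstituted methylene with a carbon-sulfur bond longer and weaker to begin with. The forecaster concluded with a central transition state, one figure for the barrier and one distance for each breaking bond.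

Now to the calculation, and to the ground rules for its energies: energies are given in electronic energy at ωB97X-D/def2-TZVP//B3LYP-D3(BJ)/def2-SVP in the gas phase, unless something else is named, and a barrier is counted from the minimum at the reactant end of the path. Compare the two ends of the path and you get a reaction energy in electronic energy between the minima at the two ends of the path at ωB97X-D/def2-TZVP//B3LYP-D3(BJ)/def2-SVP in the gas phase that comes to 1.4 kcal/mol. What of the climb between them? The computed path has a barrier in electronic energy above the minimum at the reactant end of the path at ωB97X-D/def2-TZVP//B3LYP-D3(BJ)/def2-SVP in the gas phase that comes to 18.3 kcal/mol. The blind forecast of 21.0 kcal/mol for the barrier in electronic energy above the minimum at the reactant end of the path at ωB97X-D/def2-TZVP//B3LYP-D3(BJ)/def2-SVP in the gas phase lies 2.7 kcal/mol over the calculated value.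

Next, what happens on the way up? Along the path the bonds change in one stage. Take the carbon-sulfur bond: the optimised structures have C9-S1 at 1.85 Å at the reactant end of the path and C9-S1 at 2.18 Å at the transition state. The forecast of 2.45 Å for C9-S1 is 0.27 Å longer than the calculated value. Now look at the carbon-oxygen bond, where you find C8-O6 at 1.45 Å at the reactant end of the path and C8-O6 at 1.97 Å at the transition state. The forecast of 2.10 Å for C8-O6 is 0.13 Å longer than the calculated value and counts as a hit.

Distances alone leave one question open: how far have the bonds come at the saddle point? By bond order is meant the Wiberg bond order in the IAO basis, by charge the IAO charge, at B3LYP-D3(BJ)/def2-SVP. The bond order of C8-O6 at the transition state, 0.40, is smaller than that of C9-S1, 0.48. Around the rest of the ring, the saddle point has a C9-C7 bond order of 1.30 at the transition state, a C2-C8 bond order of 1.31 and a C7-C2 bond order of 1.54. Between the two atoms that leave as part of sulfur dioxide, you see an O6-S1 bond order of 1.06. The oxygen of that pair carries -0.57 e on O6 at the reactant end of the path and -0.70 e on O6 at the transition state.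

Now put the breaking bonds on a common scale. C9-S1 has made 45% of its change in bond order, and C8-O6 has made 57% of its change in bond order. The two breaking bonds have made 51% of their change in bond order on average. The blind forecast that the transition state would be central holds: this is a central transition state.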